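`C/[CH:7]=[CH:8]\[CH:5]=[O:6].CCO[CH:3]=[C:9](C)C`

Two bonds have to form, C7-C9 and O6-C3, in the step `C/[CH:7]=[CH:8]\[CH:5]=[O:6].CCO[CH:3]=[C:9](C)C>>CCO[C@H:3]1[O:6][CH:5]=[CH:8][C@H:7](C)[C:9]1(C)C`. C5-O6 drops to a single bond, C7-C8 drops to a single bond, C9-C3 drops to a single bond, and C8-C5 rises to a double bond. As drawn, from left to right, this step is a hetero-Diels-Alder reaction of a heterodiene with an alkene. The ethoxy group stands on C3, a methyl group on C7, and two methyl groups on C9. In the product, O6, C5, C8, C7, C9 and C3 make up a ring of six atoms.

At the saddle point the reacting atoms form a ring of six atoms, in the endo arrangement, with ethoxy as the reference group. That saddle point and the minima on both sides were optimised at B3LYP-D3(BJ)/def2-SVP, and every other level discussed here is a single point on those geometries. How high is the barrier at each level? How far does it differ from one level to the next? And what does the reaction energy read at each?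

The level is B3LYP-D3(BJ)/def2-SVP in the gas phase, the energies are given in electronic energy and a barrier is counted from the separated molecules, unless something else is named. The basis set stays the same in the opening case: from B3LYP-D3(BJ)/def2-SVP to PBE0-D3(BJ)/def2-SVP//B3LYP-D3(BJ)/def2-SVP the barrier, counted from the separated molecules, falls by 1.9 kcal/mol; both barriers are in electronic energy in the gas phase. The next two levels differ from each other in basis set alone. With the first of them, from B3LYP-D3(BJ)/def2-SVP to ωB97X-D/6-311+G(d,p)//B3LYP-D3(BJ)/def2-SVP the barrier, counted from the separated molecules, rises by 4.0 kcal/mol; both barriers are in electronic energy in the gas phase. With the second, from B3LYP-D3(BJ)/def2-SVP to ωB97X-D/def2-TZVP//B3LYP-D3(BJ)/def2-SVP the barrier, counted from the separated molecules, rises by 6.2 kcal/mol; both barriers are in electronic energy in the gas phase. The last level pairs that same basis set with another functional: from B3LYP-D3(BJ)/def2-SVP to ωB97M-V/def2-TZVP//B3LYP-D3(BJ)/def2-SVP the barrier, counted from the separated molecules, rises by 4.8 kcal/mol; both barriers are in electronic energy in the gas phase.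

Now the barriers themselves, in the same sequence. In the calculation, the step starts from a barrier of 16.5 kcal/mol at B3LYP-D3(BJ)/def2-SVP in the gas phase, in electronic energy, above the separated molecules. Next stands a barrier of 14.6 kcal/mol at PBE0-D3(BJ)/def2-SVP//B3LYP-D3(BJ)/def2-SVP in the gas phase, in electronic energy, above the separated molecules. Then comes a barrier of 20.5 kcal/mol at ωB97X-D/6-311+G(d,p)//B3LYP-D3(BJ)/def2-SVP in the gas phase, in electronic energy, above the separated molecules. After it stands a barrier of 22.7 kcal/mol at ωB97X-D/def2-TZVP//B3LYP-D3(BJ)/def2-SVP in the gas phase, in electronic energy, above the separated molecules. The sequence ends with a barrier of 21.3 kcal/mol at ωB97M-V/def2-TZVP//B3LYP-D3(BJ)/def2-SVP in the gas phase, in electronic energy, above the separated molecules.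

The two sides of the step remain to be compared. The calculation assigns the step a reaction energy of -32.7 kcal/mol at B3LYP-D3(BJ)/def2-SVP in the gas phase, in electronic energy, between the separate, relaxed molecules of the two sides. Next stands a reaction energy of -41.3 kcal/mol at PBE0-D3(BJ)/def2-SVP//B3LYP-D3(BJ)/def2-SVP in the gas phase, in electronic energy, between the separate, relaxed molecules of the two sides. Then comes a reaction energy of -34.6 kcal/mol at ωB97X-D/6-311+G(d,p)//B3LYP-D3(BJ)/def2-SVP in the gas phase, in electronic energy, between the separate, relaxed molecules of the two sides. After it stands a reaction energy of -33.2 kcal/mol at ωB97X-D/def2-TZVP//B3LYP-D3(BJ)/def2-SVP in the gas phase, in electronic energy, between the separate, relaxed molecules of the two sides. The sequence ends with a reaction energy of -36.6 kcal/mol at ωB97M-V/def2-TZVP//B3LYP-D3(BJ)/def2-SVP in the gas phase, in electronic energy, between the separate, relaxed molecules of the two sides.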